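`C1C[C@]2([C@@H](NC(c3ccc(F)cc3)=O)CC1)CCC[N:6]2C.[Br:2][CH2:8]C=C`

The bond N6-C8 has to form and the bond C8-Br2 has to break in `C1C[C@]2([C@@H](NC(c3ccc(F)cc3)=O)CC1)CCC[N:6]2C.[Br:2][CH2:8]C=C>>C=C[CH2:8][N@@+:6]1(C)CCC[C@@]12CCCC[C@@H]2NC(=O)c1ccc(F)cc1.[Br-:2]`. The drawing shows a substitution of halide by a tertiary amine.

The substrate holds a five-membered ring and a six-membered ring that share one spiro carbon. The five-membered ring contains one nitrogen. That atom, N6, carries a methyl group and is bonded directly to the spiro carbon, which gives it three carbon substituents. The six-membered ring carries, on the carbon next to the spiro centre, an amide group with a para-fluorophenyl ring. In the allyl bromide, C8 is a methylene carbon that holds Br2 and a vinyl group. In the product, N6 bears four carbon substituents and a formal positive charge, and Br2 stands alone as bromide.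

Three questions are open from these drawings. What separates N6, C8 and Br2 in the transition structure? Which partner gives up electrons? How large is the barrier?

For the geometry, the allyl bromide has C8-Br2 at 1.96 Å at the path's start, and the product has N6-C8 at 1.51 Å at the path's end. Between these two pictures lies the saddle point, with lengths of 2.03 Å for N6-C8 and 2.53 Å for C8-Br2 in the transition structure.

What bonding goes with those two lengths? Here GFN2-xTB yielded charges and Wiberg bond orders. The calculation assigns a bond order of 0.32 for N6-C8 at the saddle, alongside a bond order of 0.47 for C8-Br2.

The second question concerns the two partners as wholes. The substrate has given up charge at the transition state, and the allyl bromide has taken up charge at the saddle point.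

The remaining question is one of energy. Behind both energies and geometries stands a neural network potential named OrbMol v2. For this discussion, the zero is the separated molecules, with gas-phase electronic energy, unless said otherwise. This step has a barrier of 20.0 kcal/mol. One initial conformer underlies the barrier. The potential was fitted to ωB97M-V in def2-TZVPD.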